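`COc1ccc([N+:5]([BH3-:6])=[CH2:3])cc1`

What does the aryl group on N5 do to this step, `COc1ccc([N+:5]([BH3-:6])=[CH2:3])cc1>>COc1ccc([N:5]([BH2:6])[CH3:3])cc1`?

Read the drawing from left to right. The reactant has B6 bonded to N5, N5 double-bonded to C3, and H6 sitting on B6. H6 moves across to C3: B6-H6 breaks, H6-C3 forms, and C3-N5 drops to a single bond. In this reaction N5 carries a 4-methoxyphenyl ring. The partner reaction starts from `[BH3-:6][N+:5](=[CH2:3])c1ccccc1F`, with a 2-fluorophenyl ring on N5, and nothing else in the drawing changes.

The swapped ring sits on N5. N5 neither gives up H6 nor takes it, yet it is bonded to both B6 and C3, the two atoms that trade H6. So the change stands next to the reacting atoms, one bond away from each. Three things are open. How high is the barrier in each member? Does anything at the transition state shift with the ring? Where does each step end?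

Start with the barrier, and with the terms for it: unless something else is named, an energy here is an electronic energy at ωB97M-V/def2-TZVP on geometries from B3LYP-D3(BJ)/def2-SVP in the gas phase and a barrier is counted from the reactant at its lowest located minimum. In the calculation, going from the 4-methoxyphenyl member to the 2-fluorophenyl member lowers the barrier in electronic energy above the reactant at its lowest located minimum at ωB97M-V/def2-TZVP//B3LYP-D3(BJ)/def2-SVP in the gas phase by 1.3 kcal/mol, from 27.5 kcal/mol to 26.2 kcal/mol.

Next come the transition states, read in these terms: bond orders are Wiberg bond orders in the IAO basis and charges are IAO charges, at B3LYP-D3(BJ)/def2-SVP. B6 is bonded to N5, so the bond to ask about at this point is B6-H6, and then H6-C3 at the other end of the moving hydrogen. Has the ring moved either of them? Has it moved the charge on B6 or on H6? On all of these, the two members are about the same in the H6-C3 distance, the B6-H6 distance, the charge on B6 and the charge on H6, all at the transition state. As for the place of this point on the path, the transition state is early in both members.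

What sits on C3, the atom taking up H6? The calculation has a charge of 0.00 e on C3 at the transition state of the 4-methoxyphenyl member, beside a charge of 0.02 e on C3 at the transition state of the 2-fluorophenyl member.

Then the end of the step. In the product N5 has three single bonds, to the ring, to B6 and to C3, and C3 has become a methyl carbon. For this finished step, the reaction energy in electronic energy between the reactant and the product, each at its lowest located minimum at ωB97M-V/def2-TZVP//B3LYP-D3(BJ)/def2-SVP in the gas phase for the 4-methoxyphenyl member, -31.0 kcal/mol, is higher than that for the 2-fluorophenyl member, -33.3 kcal/mol.

Beside all this stands a second reading of the two barriers, where the barrier in electronic energy above the reactant at its lowest located minimum at B3LYP-D3(BJ)/def2-SVP in the gas phase for the 2-fluorophenyl member, 26.3 kcal/mol, is lower than that for the 4-methoxyphenyl member, 28.0 kcal/mol.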